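You have two rings on the board today, `C[C@H:1]1[C:8](=[O:3])[CH2:7][CH:2]=[C:6]1c1ccc(Cl)cc1` and `C[C@@H:1]1[C:8](=[O:3])[CH2:7][CH:2]=[C:6]1C(=O)C(F)(F)F`, and I want you to read them atom by atom. Each is a five-membered ring. C8 carries the carbonyl oxygen O3. On one side of C8 stands C1 with its methyl group, and on the other side stands the methylene carbon C7. C2 and C6 share the ring's double bond. What differs between the two? Only the group on C6: 4-chlorophenyl in one member, trifluoroacetyl in the other.

Now write out the step, `C[C@H:1]1[C:8](=[O:3])[CH2:7][CH:2]=[C:6]1c1ccc(Cl)cc1>>C/[CH:1]=[C:6](\c1ccc(Cl)cc1)[CH:2]=[CH2:7].[C-:8]#[O+:3]`, and the trifluoroacetyl member runs the same way. C1-C8 and C7-C8 break, and C8 leaves with O3 as carbon monoxide. C1-C6 rises to a double bond, C2-C7 rises to a double bond, C8-O3 rises to a triple bond, and C6-C2 drops to a single bond. Where does that leave the changed group? It stands on a reacting atom, C6, right next to C1, and C1 is one of the two carbons that lose their bond to C8.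

What would you make of that from the drawings alone? The forecaster reasoned that the 4-chlorophenyl group would twist out of the plane of the developing diene and would give the transition state limited help. It argued that the trifluoroacetyl group would stay coplanar and would lower the empty orbital of the diene fragment. It thought that this would favour the lingering interaction with the departing carbon monoxide. It also expected that group to weaken C1-C8 and C7-C8 slightly from the start. It expected the trifluoroacetyl member to reach its transition state more easily by a moderate margin, since the effect would be indirect.

What follows is electronic energy at ωB97M-V/def2-TZVP on geometries from B3LYP-D3(BJ)/def2-SVP in the gas phase wherever nothing else is named, with each barrier counted from the reactant at its lowest located minimum. Now the order of the two barriers: the blind forecast that the trifluoroacetyl member would have the lower barrier holds: the barrier in electronic energy above the reactant at its lowest located minimum at ωB97M-V/def2-TZVP//B3LYP-D3(BJ)/def2-SVP in the gas phase for the 4-chlorophenyl member, 55.6 kcal/mol, is higher than that for the trifluoroacetyl member, 54.0 kcal/mol. The blind forecast of 2.0 kcal/mol for the gap by which the trifluoroacetyl member would lie below the other, both barriers taken in electronic energy above the reactant at its lowest located minimum at ωB97M-V/def2-TZVP//B3LYP-D3(BJ)/def2-SVP in the gas phase, came out 0.4 kcal/mol too large, which counts as a hit. The barrier in electronic energy above the reactant at its lowest located minimum at ωB97M-V/def2-TZVP//B3LYP-D3(BJ)/def2-SVP in the gas phase of the trifluoroacetyl member lies 1.6 kcal/mol below that of the 4-chlorophenyl member.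

Let us go through the two transition states. The bond orders are of Wiberg's kind, in the IAO basis, at B3LYP-D3(BJ)/def2-SVP. Start at C1, the neighbour of C6, where the group stands. C1-C8 at the transition state of the 4-chlorophenyl member, 2.10 Å, is longer than that bond at the transition state of the trifluoroacetyl member, 2.01 Å. And the other breaking bond, on the far side of C8? C7-C8 at the transition state of the 4-chlorophenyl member, 2.13 Å, is shorter than that bond at the transition state of the trifluoroacetyl member, 2.28 Å.

Now look inside each member. C1-C8 at the transition state of the 4-chlorophenyl member, 2.10 Å, and C7-C8, 2.13 Å, are about the same, and at the transition state of the 4-chlorophenyl member, C7-C8 and C1-C8 are about equally far along. Turn to the other member. C1-C8 at the transition state of the trifluoroacetyl member, 2.01 Å, is shorter than C7-C8, 2.28 Å, and at the transition state of the trifluoroacetyl member, C1-C8 is less advanced than C7-C8.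

How far have the two bonds come on average? The mean share of their change in bond order that the two breaking bonds have made at the transition state of the 4-chlorophenyl member, 58%, and that at the transition state of the trifluoroacetyl member, 60%, are about the same. How evenly do they change? The synchronicity at the transition state of the 4-chlorophenyl member, 0.99, is larger than that at the transition state of the trifluoroacetyl member, 0.86. Where on the path does each saddle point stand? The transition state of the 4-chlorophenyl member is central, and the transition state of the trifluoroacetyl member is late. And where does each step end? The reaction energy in electronic energy between the separate, relaxed molecules of the two sides at ωB97M-V/def2-TZVP//B3LYP-D3(BJ)/def2-SVP in the gas phase for the 4-chlorophenyl member, 25.1 kcal/mol, is lower than that for the trifluoroacetyl member, 29.0 kcal/mol. You have one more pair of barriers to set beside the first. The barrier in electronic energy above the reactant at its lowest located minimum at B3LYP-D3(BJ)/def2-SVP in the gas phase for the 4-chlorophenyl member, 53.6 kcal/mol, is higher than that for the trifluoroacetyl member, 51.5 kcal/mol.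

And the C7-C8 distance at the transition state, does it go along with the barrier in this pair?

In this pair the lower barrier in electronic energy above the reactant at its lowest located minimum at ωB97M-V/def2-TZVP//B3LYP-D3(BJ)/def2-SVP in the gas phase goes with the longer C7-C8 distance at the transition state.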